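Question: how does `CC1=CNC(=O)C1` lose dihydrogen, where does the transition state lie on the path, and how high is the barrier?

Start with the structures as drawn. The reactant `C[C:4]1=[CH:3][NH:9]C(=O)[CH2:1]1` is a five-membered ring. C1 is a saturated ring carbon that stands between the carbonyl carbon and C4, and it carries H1. N9 is the ring nitrogen on the other side of the same carbonyl carbon, and it carries H9. C4 bears the methyl group and is drawn with a double bond to C3, which in turn is joined to N9. The products are `C[C:4]1=[CH:1]C(=O)[N:9]=[CH:3]1` and `[H][H]`. Three bonds to hydrogen are involved: C1-H1 breaks, N9-H9 breaks, and H9-H1 forms. In the ring, C4-C1 rises to a double bond, C4-C3 drops to a single bond, and C3-N9 rises to a double bond. The reacting atoms form a ring of five atoms at the transition state.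

What would one expect from the structures alone? The forecaster pictured the two hydrogens leaving while the double bond shifts through the ring, and it reasoned that one transition state and one continuous stage should be enough. The forecaster judged H1 to be hydridic and H9 to be protic. It therefore expected H1 to move toward H9, so that the new bond between the hydrogens would be made before the bond from nitrogen to H9 gave way. The forecaster assumed the product ring to be the poorer structure, and it concluded that the transition state should be late. The forecaster thought that such extrusions of dihydrogen should cost much energy, and that a strong bond from the amide nitrogen to hydrogen would add to the price.

Now follow the path. Two conventions are needed: the level is B3LYP-D3(BJ)/def2-SVP in the gas phase and the energies are given in electronic energy, unless something else is named; a barrier is counted from the minimum at the reactant end of the path; and bond orders are Wiberg bond orders in the IAO basis and charges are IAO charges. At the start of the stretch, look at where the two hydrogens stand relative to each other and to their parent atoms: at 1% of the stretch of the path in which the bonds change the electronic energy at B3LYP-D3(BJ)/def2-SVP in the gas phase is 50.5 kcal/mol above the minimum at the reactant end of the path, with H9-H1 at 1.64 Å (bond order 0.02), C1-H1 at 1.20 Å (0.85), N9-H9 at 1.06 Å (0.84).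

Next, where is the top? The calculation places it as follows: the transition state comes at 40% of the stretch of the path in which the bonds change. On the position: the blind forecast that the transition state would be late does not hold: judged by how far the bond changes have come, the transition state is central.

Beyond the top, look at the same three distances again, and at what bond order is left on carbon and on nitrogen: at 50% of the stretch of the path in which the bonds change the electronic energy at B3LYP-D3(BJ)/def2-SVP in the gas phase is 86.2 kcal/mol above the minimum at the reactant end of the path, with H9-H1 at 0.93 Å (bond order 0.58), C1-H1 at 1.66 Å (0.27), N9-H9 at 1.55 Å (0.27).

Do the two breaking bonds go separately? The calculation finds that along the path C1-H1 and N9-H9 change together. On the sequence of the new bond and the bond to nitrogen: the blind forecast that H9-H1 would change before N9-H9 along the path has the numbers leaning against it: beyond the top, the bond orders put N9-H9 ahead in the share of its change completed, though not by enough on every measure for a firm call. On the shape of the path: the forecast that the path would run in one stage holds: along the path the bonds change in one stage.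

Finally, how high is the top? The calculation gives an 88.3 kcal/mol barrier in electronic energy above the minimum at the reactant end of the path at B3LYP-D3(BJ)/def2-SVP in the gas phase. A single-point energy on the same geometry gives an 89.9 kcal/mol barrier in electronic energy above the minimum at the reactant end of the path at ωB97M-V/def2-TZVP//B3LYP-D3(BJ)/def2-SVP in the gas phase. On the height: the blind forecast of 58.0 kcal/mol for the barrier in electronic energy above the minimum at the reactant end of the path at B3LYP-D3(BJ)/def2-SVP in the gas phase came out 30.3 kcal/mol too low.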